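`c1coc([C:7](=[O:2])[SiH3:6])n1>>c1coc([C:7][O:2][SiH3:6])n1`

`CC(C)(C)[C:7](=[O:2])[SiH3:6]>>CC(C)(C)[C:7][O:2][SiH3:6]`

Each of the two reactions drawn here, read from left to right, is a 1,2-shift of silicon from carbon to oxygen in an acylsilane.

In both reactions the reacting core is the same: C7 carries a double bond to O2, a single bond to Si6, and one further group, while Si6 bears three hydrogens. Each reactant is thus an acylsilane with a silyl group on its carbonyl carbon. The Si6-O2 bond forms, the Si6-C7 bond breaks, and C7-O2 drops to a single bond. The one group that is changed sits directly on C7, an atom that loses a bond in the step. The oxazol-2-yl member has there a five-membered ring of three carbons, one oxygen and one nitrogen, joined to C7 through the ring carbon that stands between the oxygen and the nitrogen. The tert-butyl member has there a quaternary carbon with three methyl groups. Each product is a carbene: C7 keeps two bonds, one to O2 and one to the varied group, and O2 links C7 to Si6.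

No structure is optimised anew for the other kind of energy: geometries and harmonic frequencies are those of B3LYP-D3(BJ)/def2-SVP; the level B3LYP-D3(BJ)/def2-SVP and the gas phase apply to every barrier here; for either member a barrier is the height above the reactant at its lowest located minimum; at 1.0 kcal/mol or less a gap counts as too close to call; to get the zero-point-corrected energy, the harmonic vibrations' zero-point energy is added to the electronic energy. In electronic energy the calculation gives 39.4 kcal/mol for the oxazol-2-yl member and 37.7 kcal/mol for the tert-butyl member; the tert-butyl member's is the lower by 1.7 kcal/mol. The oxazol-2-yl member comes to a barrier of 38.8 kcal/mol in the zero-point-corrected energy, the tert-butyl member to one of 37.1 kcal/mol: the two lie 1.7 kcal/mol apart, and the tert-butyl member has the lower barrier. The change from electronic energy to the zero-point-corrected energy moves the oxazol-2-yl member's barrier by -0.6 kcal/mol and the tert-butyl member's by -0.6 kcal/mol: taken as the tert-butyl member's barrier less the oxazol-2-yl member's, the gap is -1.7 kcal/mol before the change and after, the same to the tenth. Over 98 counted pairs, made of 80 reactions of this class, the median size of a barrier's move is 1.0 kcal/mol, that of a gap's move 0.1 kcal/mol; 0.2 kcal/mol or less is the move of eight gaps in ten; 60 of the pairs have a gap that is called in electronic energy: in the zero-point-corrected energy the order is kept in 59 of these, turned round in none and too close to call in 1; the count takes in this pair too. With a further pair of the class in view, the gap in the zero-point-corrected energy is usually found within 0.2 kcal/mol of the gap in electronic energy; a single barrier is another matter: its median move, 1.0 kcal/mol, is at least twice the gap's, 0.1 kcal/mol; these numbers are on the change of the kind of energy alone, not on how true the harmonic treatment is. For this pair the gap's move is 0.0 kcal/mol: within the 0.2 kcal/mol that covers eight cases of ten; the tert-butyl member has the lower barrier in electronic energy and in the zero-point-corrected energy alike: the order holds.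

How often such an estimate holds was counted on some computed cases of the class; for further cases it may hold less often.

The electronic barriers are better taken from ωB97M-V/def2-TZVP, which on the same geometries gives 33.5 kcal/mol for the oxazol-2-yl member and 30.2 kcal/mol for the tert-butyl member.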